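`CCC[N-:3]/[N+:8](C)=[N:4]/C.Cl[C:9]#[CH:7]`

The ring to keep in view is the one of five reacting atoms at the saddle point, N3, N8, N4, C7 and C9, in this step: `CCC[N-:3]/[N+:8](C)=[N:4]/C.Cl[C:9]#[CH:7]>>CCC[N:3]1[N:8](C)[N:4](C)[CH:7]=[C:9]1Cl`.

The step drawn here, read from left to right, is a 1,3-dipolar cycloaddition of an azimine to an alkyne.

On the left, `CCC[N-:3]/[N+:8](C)=[N:4]/C` is the azimine: an open chain of three nitrogens, N3, N8 and N4, with N8 in the middle. N3 is an end nitrogen with the formal negative charge, and it carries the propyl group. N8 carries the formal positive charge and a methyl group. N4 is the other end nitrogen, with a methyl group of its own, and it is joined to N8 by a double bond. The two formal charges cancel, so the azimine is neutral overall.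

The other molecule, `[CH:7]#[C:9]Cl`, is the alkyne, with two carbons joined by a triple bond. C9 carries the chlorine and C7 carries a hydrogen. Neither carbon carries anything else.

Now the bonds. The end nitrogens of the azimine pair with the two alkyne carbons: N4 with C7, the carbon bearing hydrogen, and N3 with C9, the carbon bearing chlorine. Two bonds form: N4-C7 and N3-C9. N4-N8 drops to a single bond. C7-C9 drops to a double bond. No atom leaves; every atom of both molecules stands in the product.

What is new in the product, `CCC[N:3]1[C:9](Cl)=[CH:7][N:4](C)[N:8]1C`, is a five-membered ring of three nitrogens and two carbons, with one carbon-carbon double bond and no formal charge on any atom. On that ring N3 bears the propyl group, N8 and N4 a methyl group each, C9 the chlorine and C7 the hydrogen.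

Both barriers count from the separated molecules, at B3LYP-D3(BJ)/def2-SVP in the gas phase, with geometries and harmonic frequencies of that level; in this class two molecules meet at the saddle point.

Added here is the change in zero-point energy, the energy that a molecule's vibrations keep even at absolute zero.

13.3 kcal/mol in electronic energy, 14.3 kcal/mol with zero-point energy: a correction of +1.0 kcal/mol.

Over 338 counted reactions of the class: a median of +1.0 kcal/mol, +0.7 kcal/mol to +1.3 kcal/mol for four in five.

For a further reaction of the class: its electronic barrier plus 1.0 kcal/mol, margin 0.3 kcal/mol: enough in at least four of five counted reactions.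

Here: 13.3 kcal/mol plus 1.0 kcal/mol makes 14.3 kcal/mol, against 14.3 kcal/mol computed: 0.0 kcal/mol apart, inside the margin.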